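`C/[CH:8]=[CH:5]\[CH:9]=[CH2:2].COC(=O)[CH:4]=[CH2:3]`

Look at the bonds before anything else. C2-C3 forms and C8-C4 forms; these are the two new bonds. Inside the diene `C/[CH:8]=[CH:5]\[CH:9]=[CH2:2]`, C2-C9 drops to a single bond and C5-C8 drops to a single bond, while C9-C5 rises to a double bond. In the acrylate `COC(=O)[CH:4]=[CH2:3]`, C3-C4 drops to a single bond. What comes out? The cyclohexene `COC(=O)[C@@H:4]1[C@@H:8](C)[CH:5]=[CH:9][CH2:2][CH2:3]1`, with the methyl group on C8 next to the ester group on C4.

How do the reacting atoms meet? At the saddle point they form a ring of six atoms, the diene is s-cis, and the approach is endo. That saddle point and the minima on both sides were optimised at B3LYP-D3(BJ)/def2-SVP in the gas phase; each of the other levels is a single point on those structures.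

Now you can put the questions. How high is the barrier at the level of the geometries? What does each of the other levels make of it? By how much does each one differ, and which way?

A word on bookkeeping as we reach the energies: what follows is electronic energy at B3LYP-D3(BJ)/def2-SVP in the gas phase wherever nothing else is named, with each barrier counted from the separated molecules.

Take the barriers as one series: with the saddle point and the minima on both sides kept as optimised at B3LYP-D3(BJ)/def2-SVP, the barrier in electronic energy above the separated molecules in the gas phase comes to 15.3 kcal/mol at B3LYP-D3(BJ)/def2-SVP, 26.1 kcal/mol at B3LYP/def2-SVP, 19.3 kcal/mol at B3LYP-D3(BJ)/def2-TZVP, 13.8 kcal/mol at PBE0-D3(BJ)/def2-SVP, 16.7 kcal/mol at PBE0-D3(BJ)/def2-TZVP and 19.7 kcal/mol at ωB97X-D/def2-SVP.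

What about the reaction energy? At the level of the geometries you have a reaction energy in electronic energy between the separate, relaxed molecules of the two sides at B3LYP-D3(BJ)/def2-SVP in the gas phase that comes to -45.1 kcal/mol. With the dispersion term left off, the single points yield a reaction energy in electronic energy between the separate, relaxed molecules of the two sides at B3LYP/def2-SVP//B3LYP-D3(BJ)/def2-SVP in the gas phase that comes to -36.9 kcal/mol. For the triple-zeta basis you get a reaction energy in electronic energy between the separate, relaxed molecules of the two sides at B3LYP-D3(BJ)/def2-TZVP//B3LYP-D3(BJ)/def2-SVP in the gas phase that comes to -37.7 kcal/mol. Turn to the next family and you find a reaction energy in electronic energy between the separate, relaxed molecules of the two sides at PBE0-D3(BJ)/def2-SVP//B3LYP-D3(BJ)/def2-SVP in the gas phase that comes to -55.1 kcal/mol. Its companion returns a reaction energy in electronic energy between the separate, relaxed molecules of the two sides at PBE0-D3(BJ)/def2-TZVP//B3LYP-D3(BJ)/def2-SVP in the gas phase that comes to -49.3 kcal/mol. The remaining level has a reaction energy in electronic energy between the separate, relaxed molecules of the two sides at ωB97X-D/def2-SVP//B3LYP-D3(BJ)/def2-SVP in the gas phase that comes to -52.9 kcal/mol.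

Now the shifts of the barrier, in the same order of levels. Set against B3LYP-D3(BJ)/def2-SVP, B3LYP/def2-SVP//B3LYP-D3(BJ)/def2-SVP raises the barrier, counted from the separated molecules, by 10.8 kcal/mol, both in electronic energy in the gas phase. Set against B3LYP-D3(BJ)/def2-SVP, B3LYP-D3(BJ)/def2-TZVP//B3LYP-D3(BJ)/def2-SVP raises the barrier, counted from the separated molecules, by 3.9 kcal/mol, both in electronic energy in the gas phase. And the next family? Set against B3LYP-D3(BJ)/def2-SVP, PBE0-D3(BJ)/def2-SVP//B3LYP-D3(BJ)/def2-SVP lowers the barrier, counted from the separated molecules, by 1.5 kcal/mol, both in electronic energy in the gas phase. Set against B3LYP-D3(BJ)/def2-SVP, PBE0-D3(BJ)/def2-TZVP//B3LYP-D3(BJ)/def2-SVP raises the barrier, counted from the separated molecules, by 1.4 kcal/mol, both in electronic energy in the gas phase. One level remains: set against B3LYP-D3(BJ)/def2-SVP, ωB97X-D/def2-SVP//B3LYP-D3(BJ)/def2-SVP raises the barrier, counted from the separated molecules, by 4.3 kcal/mol, both in electronic energy in the gas phase.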